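The question: which bonds change in `C[C:1]#[N+:9][O-:7].CN(C)[C:6]#[C:3]C>>CN(C)[c:6]1[c:1](C)[n:9][o:7][c:3]1C`, and where does the barrier of this step stand among the steps of its class? In the nitrile oxide `C[C:1]#[N+:9][O-:7]`, a methyl group sits on C1, which is triply bonded to N9; N9 carries O7, with a formal positive charge on N9 and a formal negative charge on O7. In the alkyne `C[C:3]#[C:6]N(C)C`, a dimethylamino group sits on C6 and a methyl group on C3, and these two carbons share the triple bond. The step drawn here, read from left to right, is a 1,3-dipolar cycloaddition of a nitrile oxide to an alkyne. C1-C6 forms between the methyl-bearing carbon of the nitrile oxide and the amino-bearing carbon of the alkyne. O7-C3 forms between the oxygen and the methyl-bearing carbon of the alkyne. These two new bonds close the five-membered ring of `C[c:1]1[n:9][o:7][c:3](C)[c:6]1N(C)C`. C1-N9 and C6-C3, drawn as triple bonds in the reactants, are drawn as double bonds of that ring, and N9 and O7 now bear no formal charge. Gas phase, electronic energies, barriers from the complex of the two partners; the geometries come from B3LYP-D3(BJ)/def2-SVP. This step's barrier reads 24.4 kcal/mol at B3LYP/def2-SVP and 21.7 kcal/mol at B3LYP-D3(BJ)/def2-SVP, a move by -2.7 kcal/mol. The 37 steps of its class computed alike show -1.4 kcal/mol in the median for that change, eight of ten between -2.3 kcal/mol and -0.1 kcal/mol: this step lies under the lower end of that span. On a next step computed alike the B3LYP/def2-SVP barrier and the class's median together estimate the barrier that B3LYP-D3(BJ)/def2-SVP would give, allowance 1.3 kcal/mol: the sum lay that near in eight of ten or more of the steps counted. Two distances for this step: 2.7 kcal/mol between its barriers at B3LYP/def2-SVP and at B3LYP-D3(BJ)/def2-SVP as they stand, 1.3 kcal/mol once the median is added (23.0 kcal/mol): the latter is within the allowance; the allowance is the longer of the span's two sides from the median, so a step beyond the end nearer the median can still lie within the allowance. This step is one of the 37 steps counted.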